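In `N#Cc1cccc([N:5]=[N+:1]=[N-:2])c1.C/[CH:7]=[CH:9]/OC(F)(F)F>>C[C@H:7]1[N:5](c2cccc(C#N)c2)[N:1]=[N:2][C@@H:9]1OC(F)(F)F` the bonds to be made are N5-C7 and N2-C9. No bond is drawn as breaking outright. C7-C9 drops to a single bond. N5-N1 drops to a single bond as well.

Read the atoms one at a time and take none of them on trust. N5 is the azide nitrogen bonded to the aryl ring, and that ring carries the cyano group meta to it. N1 is the central azide nitrogen, with the formal positive charge, and N2 is the terminal one, with the formal negative charge. On the alkene, C7 carries the methyl group and C9 carries the oxygen of the trifluoromethoxy group. The alkene is drawn as the trans isomer, and C7 and C9 are stereocentres in the ring on the right. That ring runs N5, N1, N2, C9, C7 and back to N5, five atoms in all. The aryl group stays on N5.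

The step drawn here, read from left to right, is a 1,3-dipolar cycloaddition of an azide to an alkene.

The drawing gives connectivity and nothing more. Distances and energies have to come from the calculation, and a sceptic pins down the terms: unless the sentence names something else, read every energy as electronic energy at B3LYP-D3(BJ)/def2-SVP in the gas phase and every barrier as measured from the complex of the two partners. By bond order is meant the Wiberg bond order in the IAO basis, by charge the IAO charge. Along the path the bonds change in one stage.

Take N5 and C7, and N2 and C9: how far apart do they stand on the way up? 4% into the stretch of the path in which the bonds change, the electronic energy at B3LYP-D3(BJ)/def2-SVP in the gas phase stands at 12.0 kcal/mol above the complex of the two partners; N5-C7 is 2.47 Å long (bond order 0.06), N2-C9 is 2.54 Å long (0.06).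

Where does the transition state lie? The transition state comes at 43% of the stretch of the path in which the bonds change.

How far have the bonds come there? Judged by how far the bond changes have come at the transition state, 36% on average (under 40% early, over 60% late), the transition state is early; the per cent of the stretch says where it lies on the way, which is another measure.

And how high is that saddle point? The calculation gives a barrier that comes to 21.4 kcal/mol in electronic energy above the complex of the two partners at B3LYP-D3(BJ)/def2-SVP in the gas phase. Beside it stands a barrier that comes to 25.9 kcal/mol in electronic energy above the complex of the two partners at ωB97M-V/def2-TZVP//B3LYP-D3(BJ)/def2-SVP in the gas phase.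

Beyond the saddle point, how long are N5-C7 and N2-C9, and what bond orders do they carry? 49% into the stretch of the path in which the bonds change, the electronic energy at B3LYP-D3(BJ)/def2-SVP in the gas phase stands at 20.8 kcal/mol above the complex of the two partners; N5-C7 is 2.08 Å long (bond order 0.40), N2-C9 is 2.03 Å long (0.46). From the point at 49% of that stretch the energy has 41.9 kcal/mol yet to fall to the minimum at the product end of the path. In the calculation the step has a -21.1 kcal/mol reaction energy in electronic energy between the minima at the two ends of the path at B3LYP-D3(BJ)/def2-SVP in the gas phase.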